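`C[C:5](=O)[NH2:4].N[N:2]=[CH2:1]`

Bond bookkeeping for this step: C5-C1 forms, N4-N2 forms, C5-N4 breaks, and C1-N2 drops to a single bond. The partners are the amide `CC(N)=O` and the hydrazone `C=NN`, with labels `C[C:5](=O)[NH2:4]` and `N[N:2]=[CH2:1]`. In the drawn structures the acetyl carbon C5 gives up its amino nitrogen N4 and takes the methylene carbon C1 in its place. N4 ends up on N2, which already carries one amino group. The product is `C[C:5](=O)[CH2:1][N:2](N)[NH2:4]`: a ketone whose methylene C1 sits between C5 and a nitrogen that now bears two amino groups. Net effect: the two atoms of the hydrazone's double bond are slotted in between C5 and N4.

At the saddle point the reacting atoms C5, C1, N2 and N4 form a ring of four atoms. All structures, meaning the saddle point and the minima on both sides of it, were optimised at B3LYP-D3(BJ)/def2-SVP in the gas phase. Every other level is a single point on those same structures.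

Questions to keep in mind when rereading. How high is the barrier at the level that found the structures? What do the two other levels give for the same saddle point? Which way does each of them shift the number, and by how much?

Convention for these notes: energies are given in electronic energy at B3LYP-D3(BJ)/def2-SVP in the gas phase, unless something else is named, and a barrier is counted from the separated molecules.

Barriers next: with the saddle point and the minima on both sides kept as optimised at B3LYP-D3(BJ)/def2-SVP, the barrier in electronic energy above the separated molecules in the gas phase comes to 66.2 kcal/mol at B3LYP-D3(BJ)/def2-SVP, 73.1 kcal/mol at M06-2X/def2-TZVP and 71.5 kcal/mol at ωB97M-V/def2-TZVP.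

Now the shifts against the level of the optimisation, in the same order of levels. For the first single-point level, in electronic energy in the gas phase, the change from B3LYP-D3(BJ)/def2-SVP to M06-2X/def2-TZVP//B3LYP-D3(BJ)/def2-SVP raises the barrier, counted from the separated molecules, by 7.0 kcal/mol. For the second one, in electronic energy in the gas phase, the change from B3LYP-D3(BJ)/def2-SVP to ωB97M-V/def2-TZVP//B3LYP-D3(BJ)/def2-SVP raises the barrier, counted from the separated molecules, by 5.3 kcal/mol.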